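`[CH:4]#[N+:1][NH-:8].C[Si](C)(C)[C:6](C)=[CH2:3]`

Notes to self, starting with the groups on the drawing. C6 carries a methyl group and a trimethylsilyl group, attached through silicon, and it is double-bonded to C3, a methylene end with two hydrogens. That is all of `C=C(C)[Si](C)(C)C`, labelled `C[Si](C)(C)[C:6](C)=[CH2:3]`: C6 has no hydrogen and C3 has no group other than its hydrogens. The other molecule is `C#[N+][NH-]`, labelled `[CH:4]#[N+:1][NH-:8]`. C4 holds one hydrogen and is triple-bonded to N1. N1 has no hydrogen and carries the formal plus charge. N8, bonded to N1, holds one hydrogen and carries the formal minus charge. This chain of three heavy atoms has a carbon end, C4, and a nitrogen end, N8, with N1 in the middle. Its two hydrogens are its only substituents.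

Now the bonds. C4-C6 forms, joining the carbon end of the chain to the carbon with the methyl and trimethylsilyl groups. N8-C3 forms, joining the nitrogen end of the chain to the methylene carbon. C4-N1 drops to a double bond. C6-C3 drops to a single bond. The two nitrogens stay joined to each other.

The product is `C[C@]1([Si](C)(C)C)C=NNC1`, labelled `C[Si](C)(C)[C@@:6]1(C)[CH:4]=[N:1][NH:8][CH2:3]1`, a neutral ring of five atoms that runs C6, C4, N1, N8, C3 and back to C6. The two nitrogens are neighbours in the ring. The methyl and trimethylsilyl groups both stay on C6, which is now a ring carbon bonded to C4, C3, the methyl carbon and silicon. It is the stereocentre of the product, drawn with one configuration. C4 keeps its hydrogen and sits between C6 and N1. N8 keeps its hydrogen, and C3 keeps its two hydrogens as the ring methylene between N8 and C6.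

A card of this reaction's class is counted over 33 reactions that we have computed ourselves, each with a path that joins its two ends; each is, as drawn, a 1,3-dipolar cycloaddition of a nitrile imine to an alkene; all of them are computed here along the path that bonds the substituted carbon of the alkene to the carbon end of the dipole, and pair a nitrile imine with a 1,1-disubstituted alkene, allene, a doubly activated cyclic alkene or a doubly activated open-chain alkene. At ωB97M-V/def2-TZVP//B3LYP-D3(BJ)/def2-SVP in the gas phase, all energies are electronic; a barrier counts from the separated molecules. The card's barriers have a median of 7.8 kcal/mol; eight of ten lie between 3.4 kcal/mol and 11.7 kcal/mol. As an estimate for a member left out, the median of the others has a mean absolute error of 3.2 kcal/mol; for 39% of the members it lies within two kcal/mol. Made without this reaction, the estimate is 8.0 kcal/mol. The barrier from the calculation itself is 7.7 kcal/mol. Against the card's middle eight tenths this barrier lies inside the span. At 0.3 kcal/mol too high, the estimate's miss is smaller than the card's mean error of 3.2 kcal/mol. At the saddle point, C4-C6 measures 2.29 Å to 2.45 Å in eight of ten of the card's reactions, 2.35 Å by the card's estimate and 2.34 Å in the calculation; N8-C3 measures 2.18 Å to 2.43 Å in eight of ten of the card's reactions, 2.36 Å by the card's estimate and 2.37 Å in the calculation. The saddle point is early, judged by how far the bond changes have come.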